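Let us take this case slowly, and begin with what the forecaster had in hand. It saw the drawn reaction, `N[C:4](N)([C:8](=O)O)[CH:1]1C[NH:2]1>>N[C:4](N)=[CH:1]C[NH:2][C:8](=O)O`, the list of bonds that change, and the method and medium to be used. It saw no energy, no length and no bond order from any calculation.

What do you read off the drawing yourself? In the reactant `N[C:4](N)([C:8](=O)O)[CH:1]1C[NH:2]1`, C4 carries two amino groups, the carboxyl carbon C8 and the ring carbon C1. C1 and N2 are two of the three atoms of a small ring. In the product `N[C:4](N)=[CH:1]C[NH:2][C:8](=O)O`, that ring is gone and the carboxyl group sits on nitrogen. C8-C4 breaks, N2-C1 breaks, and N2-C8 forms. C4-C1 rises to a double bond. The four reacting atoms, C4, C8, N2 and C1, make a ring of four at the transition state.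

How did the forecaster reason from there? The forecaster pictured the lone pair on N2 reaching for C8 while C8-C4 would give way. It reasoned that the electrons left on C4 would go into the new double bond to C1 as the ring opened. The forecaster thought that two amino groups make C4 a poor place for negative character, so it expected a costly moment with C8-C4 largely broken and the double bond unfinished. The forecaster judged that a carboxyl carbon whose partner must leave like a carbanion would be hard to hand over. It also expected the four-centre arrangement to distort the small ring considerably. From these costs the forecaster inferred its height for the barrier. For the geometry, it expected C8-C4 to be clearly stretched and N2-C8 to be a long, partial bond. On the position, the forecaster argued that a strongly energy-releasing step would pull the transition state toward the reactant, while it thought that the difficult reorganisation would push it the other way. The forecaster concluded that the transition state would be central.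

Now the calculation, geometry first. The saddle point shows lengths of 1.84 Å for C8-C4 and 1.85 Å for N2-C1 and 1.54 Å for N2-C8 at the transition state. A word on terms: by bond order is meant the Wiberg bond order in the IAO basis, by charge the IAO charge, at B3LYP-D3(BJ)/def2-SVP on the data set's geometries. How far has each bond changed in this picture? The calculation gives a C8-C4 bond order of 0.56 at the transition state, an N2-C1 bond order of 0.48 and an N2-C8 bond order of 0.81. As shares of the change: C8-C4 stands at 38% of its change in bond order, N2-C1 stands at 52% of its change in bond order, and N2-C8 stands at 68% of its change in bond order. For the three as a group, on average the three forming and breaking bonds stand at 53% of their change in bond order. On the new bond and the one it replaces at C8: at the transition state, C8-C4 is less advanced than N2-C8. The bond drawn as becoming double shows a C4-C1 bond order of 1.13 at the transition state.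

You now need energies, and a convention for them: what follows is electronic energy at B3LYP-D3/TZVP in the gas phase wherever nothing else is named, with each barrier counted from the reactant as the data set optimised it on its own. The RGD1 data set reports no path followed from this saddle point at a DFT level; it assigned the saddle point to this reaction with a trained classifier; the energies, at B3LYP-D3/TZVP, are the set's own, and the bond orders and charges are ours, at B3LYP-D3(BJ)/def2-SVP on the set's geometries. The data set lists this step in the opposite direction: the side told here as the reactant is the one that it lists as the product, and the barrier told here is counted from the data set's own energies of the saddle point and of that side.

How high is the climb? The calculation gives a 52.7 kcal/mol barrier in electronic energy at B3LYP-D3/TZVP in the gas phase (above the reactant as the data set optimised it on its own). Between the two sides it gives a -37.2 kcal/mol reaction energy in electronic energy at B3LYP-D3/TZVP in the gas phase (between the molecules of the two sides, each as the data set optimised it on its own). For the way back it gives an 89.9 kcal/mol reverse barrier in electronic energy at B3LYP-D3/TZVP in the gas phase (above the product as the data set optimised it on its own).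

Now go item by item. On the barrier: the blind forecast of 36.0 kcal/mol for the barrier in electronic energy at B3LYP-D3/TZVP in the gas phase (above the reactant as the data set optimised it on its own) was 16.7 kcal/mol too low. On the breaking bond at C8: the blind forecast of 2.10 Å for C8-C4 at the transition state was 0.26 Å too long. On the forming bond at C8: the forecast of 1.95 Å for N2-C8 was 0.41 Å too long. On the position of the transition state: the blind forecast that the transition state would be central holds: this is a central transition state.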